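The bonds to be made and broken stand in `C[Si](C)(C)[C:5](/[CH:6]=[N:3]/C)=[C:9](\C)[CH3:7]>>C[Si](C)(C)/[C:5](=[CH:6]/[NH:3]C)[C:9](C)=[CH2:7]`: H7-N3 forms and H7-C7 breaks.

As drawn, from left to right, this step is a [1,5] sigmatropic shift of hydrogen from a methyl group, cis to the imine carbon and facing the lone pair of nitrogen, to the nitrogen of a 1-azadiene, giving a dienamine.

What is the molecule on the left? It is an open-chain imine. N3 carries a methyl group and is double-bonded to C6, which bears one hydrogen. A single bond joins C6 to C5. C5 carries a trimethylsilyl group and is double-bonded to C9. C9 bears two methyl groups, and the carbon of one of them is C7.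

What lies at the two ends of the shift? C7 holds three hydrogens, H7 among them. N3 holds none. The chain between these two atoms runs from C7 through C9, C5 and C6 to N3, five atoms in all.

What is the molecule on the right? It is a dienamine. H7 passes from C7 to N3, and N3 bears the former H7 beside its methyl group. C7 is a methylene end with its two remaining hydrogens.

What happens to the bonds along the chain? C7-C9 rises to a double bond, and C5-C6 rises to a double bond. C9-C5 drops to a single bond, and C6-N3 drops to a single bond.

By reaction energy is meant the difference between the reactant and the product, each at its lowest located minimum; the geometries come from B3LYP-D3(BJ)/def2-SVP and stay the same at both levels; electronic energies in the gas phase are used throughout. This step's reaction energy is -2.3 kcal/mol at M06-2X/def2-TZVP and -1.1 kcal/mol at ωB97M-V/def2-TZVP, a shift of +1.2 kcal/mol. Among the 71 steps counted for this class, the median shift is +1.1 kcal/mol and eight of ten fall between +0.7 kcal/mol and +1.4 kcal/mol; this step, one of those counted, lies inside that span. With a further step of this class in hand, add 1.1 kcal/mol to the value at M06-2X/def2-TZVP, and the result estimates that step's reaction energy at ωB97M-V/def2-TZVP, allowing 0.4 kcal/mol, as far as that span reaches from the median; what the margin covers is the shift's spread among the counted steps, not the error of either level. On this step: -2.3 kcal/mol plus 1.1 kcal/mol gives -1.2 kcal/mol, against -1.1 kcal/mol at ωB97M-V/def2-TZVP; the difference, 0.1 kcal/mol, is inside the margin.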